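The question is how `O=[C:3]=[CH:8]F` and `N#Cc1cccc([CH:4]=[O:2])c1` join to give `N#Cc1cccc([C@@H]2OC(=O)[C@@H]2F)c1`, how high the barrier is, and where on the path the transition state stands.

In `O=[C:3]=[CH:8]F`, C8 carries a fluorine and a hydrogen and is doubly bonded to C3, which in turn carries a doubly bonded oxygen. In `N#Cc1cccc([CH:4]=[O:2])c1`, C4 is the aldehyde carbon, with one hydrogen and a double bond to O2. C4 stands on a benzene ring, and a cyano group sits meta to it on that ring. The product `N#Cc1cccc([C@@H:4]2[O:2][C:3](=O)[C@@H:8]2F)c1` holds a four-membered ring. That ring is closed by the two new bonds, C8-C4 and C3-O2, while C8-C3 drops to a single bond and C4-O2 drops to a single bond.

From the structures the forecaster reasoned that C3 should be the electrophilic site of the ketene and O2 the nucleophilic site of the carbonyl. It reasoned that the oxygen lone pair should attack C3, and that C3-O2 would therefore change before C8-C4. Enolate-like character should then build up on C8, with oxocarbenium-like character on C4. The forecaster argued that a concerted suprafacial addition would be formally forbidden, and it expected a twisted transition state. The forecaster expected no intermediate, so the path should run in one stage with a single transition state. The forecaster judged that an uncatalysed addition of this kind would be slow and need heating. It argued that the cyano group would make O2 a poorer nucleophile and raise the barrier somewhat. The forecaster concluded that the transition state would be central, with the trailing bond barely begun.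

Turning to the calculation, unless something else is named, an energy here is an electronic energy at B3LYP-D3(BJ)/def2-SVP in the gas phase, and a barrier is counted from the complex of the two partners. By bond order is meant the Wiberg bond order in the IAO basis.

Where on the path does the transition state stand? The transition state comes at 23% of the stretch of the path in which the bonds change. As to its position, the blind forecast that the transition state would be central does not hold: judged by how far the bond changes have come, the transition state is early.

How high is the climb? The calculation gives a 14.7 kcal/mol barrier in electronic energy above the complex of the two partners at B3LYP-D3(BJ)/def2-SVP in the gas phase. Beside it stands a 17.8 kcal/mol barrier in electronic energy above the complex of the two partners at ωB97M-V/def2-TZVP//B3LYP-D3(BJ)/def2-SVP in the gas phase. The blind forecast of 27.0 kcal/mol for the barrier in electronic energy above the complex of the two partners at B3LYP-D3(BJ)/def2-SVP in the gas phase lies 12.3 kcal/mol over the calculated value.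

The atoms to watch are the ends of the two new bonds, C8 with C4 and C3 with O2. 25% into the stretch of the path in which the bonds change, the electronic energy at B3LYP-D3(BJ)/def2-SVP in the gas phase stands at 14.6 kcal/mol above the complex of the two partners; C8-C4 is 2.44 Å long (bond order 0.23), C3-O2 is 1.74 Å long (0.48). The next place to look is the product end of the stretch, at the same two bonds. Next comes this point: 98% into that stretch the energy stands at -20.0 kcal/mol; C8-C4 is 1.61 Å long (bond order 0.90), C3-O2 is 1.39 Å long (0.97).

On the sequence of the two new bonds, the blind forecast that C3-O2 would change before C8-C4 along the path has the numbers leaning in its favour: they put C3-O2 ahead, though not by enough on every measure for a firm call. The forecast that the path would run in one stage holds: the path runs in one stage.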